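Start with who sits where in `COC(=O)[c:2]1o[cH:9][cH:5][cH:3]1.N#Cc1cccc([CH:7]=[O:4])c1>>COC(=O)[C@:2]12O[C@H:9]([CH:5]=[CH:3]1)[O:4][C@H:7]2c1cccc(C#N)c1`. On the furan, C2 bears the ester group and stands next to the ring oxygen, while C9, on the other side of that oxygen, carries a hydrogen. C3 and C5 lie between them, each with a hydrogen. On the aldehyde, C7 carries a hydrogen and the aryl ring, whose cyano group stands meta to it, and O4 is the carbonyl oxygen.

As drawn, from left to right, this step is a hetero-Diels-Alder reaction of a diene with a heterodienophile.

C2-C7 and C9-O4 form. In the drawing, C2-C3, C5-C9 and C7-O4 each drop to a single bond, and C3-C5 rises to a double bond. At the transition state the reacting atoms form a ring of six atoms, and this path is the exo one.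

The forecaster reasoned that the furan must give up its aromatic stabilisation and that the carbonyl pi bond is a strong bond to sacrifice. It thought the two new single bonds would roughly pay for the lost pi bonds but leave the furan's loss unpaid. The forecaster concluded that the step would be uphill in electronic energy. It judged the electronic match of the partners less than ideal, and it expected the saddle point to be hard to reach.

From here on, what follows is electronic energy at ωB97M-V/def2-TZVP on geometries from B3LYP-D3(BJ)/def2-SVP in the gas phase, with each barrier counted from the separated molecules, wherever nothing else is named. The calculation finds a barrier of 22.5 kcal/mol above the separated molecules, in electronic energy at ωB97M-V/def2-TZVP//B3LYP-D3(BJ)/def2-SVP in the gas phase. The blind forecast of 32.0 kcal/mol for the barrier in electronic energy above the separated molecules at ωB97M-V/def2-TZVP//B3LYP-D3(BJ)/def2-SVP in the gas phase came out 9.5 kcal/mol too high.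

That is the bare electronic number, so next come the other kinds of energy. Zero-point energy is the vibrational energy a molecule keeps even at absolute zero. Adding it brings a barrier of 23.6 kcal/mol above the separated molecules, in electronic energy with zero-point energy at ωB97M-V/def2-TZVP//B3LYP-D3(BJ)/def2-SVP in the gas phase. The next kind along has a barrier of 23.0 kcal/mol above the separated molecules, in enthalpy at ωB97M-V/def2-TZVP//B3LYP-D3(BJ)/def2-SVP in the gas phase. Free energy is the big step on this ladder, with a barrier of 37.5 kcal/mol above the separated molecules, in free energy (harmonic, 1 atm) at ωB97M-V/def2-TZVP//B3LYP-D3(BJ)/def2-SVP in the gas phase. For the same step on the geometry's own level, going from electronic energy to free energy (harmonic, 1 atm) at B3LYP-D3(BJ)/def2-SVP in the gas phase raises the barrier, counted from the separated molecules, by 15.0 kcal/mol. Handling the low modes separately brings a barrier of 38.5 kcal/mol above the separated molecules, in free energy (low modes after Grimme, 1 atm) at ωB97M-V/def2-TZVP//B3LYP-D3(BJ)/def2-SVP in the gas phase. Switching the standard state gives a barrier of 35.6 kcal/mol above the separated molecules, in free energy (harmonic, 1 M) at ωB97M-V/def2-TZVP//B3LYP-D3(BJ)/def2-SVP in the gas phase. Both changes at once give a barrier of 36.6 kcal/mol above the separated molecules, in free energy (low modes after Grimme, 1 M) at ωB97M-V/def2-TZVP//B3LYP-D3(BJ)/def2-SVP in the gas phase.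

Now back to electronic energy, with the geometries frozen and the method swapped: with the saddle point and the minima on both sides kept as optimised at B3LYP-D3(BJ)/def2-SVP, the barrier in electronic energy above the separated molecules in the gas phase comes to 22.4 kcal/mol at B3LYP-D3(BJ)/def2-SVP, 21.3 kcal/mol at PBE0-D3(BJ)/def2-TZVP, 22.8 kcal/mol at ωB97X-D/def2-SVP and 22.5 kcal/mol at ωB97M-V/def2-TZVP. Checked against the geometry's own level, from B3LYP-D3(BJ)/def2-SVP to PBE0-D3(BJ)/def2-TZVP//B3LYP-D3(BJ)/def2-SVP the barrier, counted from the separated molecules, falls by 1.1 kcal/mol; both barriers are in electronic energy in the gas phase. For the other functional on the small basis, from B3LYP-D3(BJ)/def2-SVP to ωB97X-D/def2-SVP//B3LYP-D3(BJ)/def2-SVP the barrier, counted from the separated molecules, moves by 0.4 kcal/mol: the two values count as about the same; both barriers are in electronic energy in the gas phase.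

Continuum solvent comes last. The barrier, counted from the separated molecules, rises by 1.9 kcal/mol on the way from the gas phase into a conductor-like polarizable continuum model of acetonitrile, at B3LYP-D3(BJ)/def2-SVP, in electronic energy. With the other model, the barrier, counted from the separated molecules, rises by 1.5 kcal/mol on the way from the gas phase into the SMD (solvation model based on density) continuum model of acetonitrile, at B3LYP-D3(BJ)/def2-SVP, in electronic energy. The barrier, counted from the separated molecules, moves by 1.0 kcal/mol on the way from the gas phase into a conductor-like polarizable continuum model of toluene, at B3LYP-D3(BJ)/def2-SVP, in electronic energy: the two values count as about the same. The second model for this solvent is next: the barrier, counted from the separated molecules, rises by 1.5 kcal/mol on the way from the gas phase into the SMD (solvation model based on density) continuum model of toluene, at B3LYP-D3(BJ)/def2-SVP, in electronic energy.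

Last, where the step leads. The path ends with a reaction energy that comes to 11.8 kcal/mol between the minima at the two ends of the path, in electronic energy at ωB97M-V/def2-TZVP//B3LYP-D3(BJ)/def2-SVP in the gas phase. The same minima come with a reaction energy that comes to 21.1 kcal/mol between the minima at the two ends of the path, in electronic energy at B3LYP-D3(BJ)/def2-SVP in the gas phase. The two sides show a reaction energy that comes to 4.3 kcal/mol between the separate, relaxed molecules of the two sides, in electronic energy at ωB97M-V/def2-TZVP//B3LYP-D3(BJ)/def2-SVP in the gas phase. The blind forecast of 3.0 kcal/mol for the reaction energy in electronic energy between the separate, relaxed molecules of the two sides at ωB97M-V/def2-TZVP//B3LYP-D3(BJ)/def2-SVP in the gas phase came out 1.3 kcal/mol too low, which counts as a hit.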